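Student: What does the transition state look like when `[CH3:6][C@H:5]1C[C@@:9]2(O)C[C@@H:3]12` throws out methane, and how high does it lie?

Tutor: Let me begin with what a forecaster thought on seeing only the drawn structures. The forecaster pictured a three-center arrangement at C5, where H5 would pass across to C6 while the methyl group departs. To the forecaster the ring fragment that remains carried separated charges, and it reasoned that such a species should be very high in energy without a surrounding medium. The forecaster concluded that the step should be strongly uphill, so that the transition state should resemble the products and be late. The forecaster argued that breaking a bond to hydrogen and a bond to carbon at one center should be very costly, and it thought that the hydroxyl and methyl groups would give little help. It reasoned that the opening of the bicyclic core would help only modestly, so the barrier was expected to be very large. For C5-H5 the forecaster expected a bond well elongated but not severed, since the hydrogen would be handed over in a tight geometry. For C6-C5 the forecaster expected a much greater stretch, since the carbon-carbon bond should lengthen substantially before methane could leave.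

Now read the drawing itself. The labelled reaction is `O[C@@:9]12C[C@H:5]([CH3:6])[C@@H:3]1C2>>O[C+:9]1C[C-:5]=[CH:3]C1.[CH4:6]`. C5 bears both H5 and the methyl carbon C6. C5-H5 breaks, C6-C5 breaks and C6-H5 forms, which gives methane. C9-C3 breaks as well, and C9 carries the hydroxyl group.

Take the geometry next, starting with the bond to hydrogen. The optimised structures have C5-H5 at 1.10 Å at the reactant end of the path and C5-H5 at 1.25 Å at the transition state. On this distance, the forecast of 1.45 Å for C5-H5 came out 0.20 Å too long. The methyl carbon starts with C6-C5 at 1.52 Å at the reactant end of the path, and the saddle point shows C6-C5 at 2.27 Å at the transition state. The forecast of 2.35 Å for C6-C5 came out 0.08 Å too long, which counts as a hit. The other two distances there are C6-H5 at 1.34 Å and C9-C3 at 1.61 Å.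

Distances alone do not tell how far each bond has come, and for that we need a convention: bond orders are Wiberg bond orders in the IAO basis and charges are IAO charges, at B3LYP-D3(BJ)/def2-SVP. At the methyl carbon, C6-C5 has made 50% of its change in bond order at the transition state, and C5-H5 has made 42% of its change in bond order. For the new bond of methane, C6-H5 has made 40% of its change in bond order. In the ring, C9-C3 has made 19% of its change in bond order. As for the sequence, along the path C6-C5 changes before C9-C3, and the path has a single stage. Over all of them, the four forming and breaking bonds have made 38% of their change in bond order on average at the transition state. Concerning the position of the saddle point, the blind forecast that the transition state would be late does not hold: this is an early transition state.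

That leaves your second question, the height. A word on conventions before it: energies are given in electronic energy at ωB97M-V/def2-TZVP//B3LYP-D3(BJ)/def2-SVP in the gas phase, unless something else is named, and a barrier is counted from the minimum at the reactant end of the path. Between the two ends the calculation finds a 65.5 kcal/mol reaction energy in electronic energy between the minima at the two ends of the path at ωB97M-V/def2-TZVP//B3LYP-D3(BJ)/def2-SVP in the gas phase. The climb to the saddle point comes out as a barrier of 95.2 kcal/mol in electronic energy above the minimum at the reactant end of the path at ωB97M-V/def2-TZVP//B3LYP-D3(BJ)/def2-SVP in the gas phase. For the height, the blind forecast of 95.0 kcal/mol for the barrier in electronic energy above the minimum at the reactant end of the path at ωB97M-V/def2-TZVP//B3LYP-D3(BJ)/def2-SVP in the gas phase came out 0.2 kcal/mol too low, which counts as a hit.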